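On the reactant side stand two molecules, `CC(=O)[C:2]#[N+:8][O-:5]` and `O=[N+]([O-])/[CH:6]=[CH:7]/C1CC1`: an acetyl-substituted nitrile oxide, whose carbon, nitrogen and oxygen atoms lie in a row, and an alkene that carries a nitro group at one end and a cyclopropyl ring at the other. The product `CC(=O)[C:2]1=[N:8][O:5][C@@H:6]([N+](=O)[O-])[C@@H:7]1C1CC1` holds a new ring of five atoms. In the drawing C2-C7 forms and O5-C6 forms. For the nitrile oxide and the alkene, at the reactant end of the path the two partners lie side by side in one complex.

Bond by bond, the Wiberg order (IAO basis, at B3LYP-D3(BJ)/def2-SVP) at the reactant end of the path, then at the transition state, then at the product end: C2-C7 0.00, 0.34, 0.97; O5-C6 0.00, 0.19, 0.99; C2-N8 2.26, 1.99, 1.80; C7-C6 1.77, 1.52, 0.98; N8-O5 1.50, 1.48, 1.03. C2 is the nitrile oxide carbon next to the acetyl group and C7 the alkene carbon that bears the cyclopropyl ring; O5 is the terminal oxygen of the nitrile oxide and C6 the alkene carbon that bears the nitro group. In the calculation, at the transition state C2-C7, which forms, has gone through 35% of its change in bond order, the most among the bonds that form or break, and O5-C6, which forms, through 19%, the least.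

Atom by atom, the IAO charge, at B3LYP-D3(BJ)/def2-SVP, in e at the reactant end of the path, the transition state, the product end: C2 -0.08, -0.01, 0.07; N8 0.33, 0.23, -0.06; O5 -0.31, -0.26, -0.23; C7 -0.06, -0.11, -0.13; C6 -0.14, -0.09, 0.12. N8 is the central atom of the nitrile oxide, drawn with a positive formal charge between C2 and O5, and drawn neutral in the ring of the product. According to the computed charges, on the way to the transition state N8 has become more negative by 0.10 e: the largest such shift among the labelled atoms. Of the whole shift in charge on the labelled atoms the larger part lies after the transition state. Between the nitrile oxide and the nitroalkene as whole molecules, neither partner's net charge reaches 0.05 e at the transition state. The Wiberg orders of an atom's own changing bonds, summed at the reactant end of the path, then at the transition state, then at the product end: N8 (C2-N8 and N8-O5): 3.76, 3.47, 2.83, with a value at the transition state that is neither its lowest nor its highest by as much as 0.10. For the closure of the ring by C2-C7 and O5-C6 the calculation gives a barrier of 11.4 kcal/mol in electronic energy above the separated molecules at ωB97M-V/def2-TZVP//B3LYP-D3(BJ)/def2-SVP in the gas phase.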